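`Cc1ccc([N+:10](=[CH2:5])[CH-:8]/[CH:6]=[CH:9]\[CH3:7])cc1`

The hydrogen H7 has to change carbons in `Cc1ccc([N+:10](=[CH2:5])[CH-:8]/[CH:6]=[CH:9]\[CH3:7])cc1>>Cc1ccc([N:10]([CH3:5])/[CH:8]=[CH:6]\[CH:9]=[CH2:7])cc1`: the H7-C7 bond breaks and the H7-C5 bond forms. The step drawn here, read from left to right, is a [1,6] shift of hydrogen from a methyl group, cis to the dipole on the far carbon of the vinyl group, to the methylene end of a vinyl azomethine ylide, giving an N-methyl-1-aminodiene. Now read the drawing around those two bonds. On the left, C7 is a methyl carbon at the end of the chain, C5 is a methylene carbon double-bonded to N10, N10 carries the plus charge and C8 carries the minus charge. On the right, both formal charges are gone and C5 has become the methyl group on nitrogen. N10-C5 drops to a single bond. Along the chain, C7-C9 rises to a double bond, C9-C6 drops to a single bond, and C6-C8 rises to a double bond.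

A chemist planning around this step wants one figure for the climb. How high is it? How much does that figure depend on the method chosen? Does putting a solvent around the molecule move it? And where does the step land?

For a start, what follows is electronic energy at ωB97M-V/def2-TZVP on geometries from B3LYP-D3(BJ)/def2-SVP in the gas phase, with each barrier counted from the reactant at its lowest located minimum, wherever nothing else is named. On that footing, the move of H7 costs a 7.5 kcal/mol barrier in electronic energy above the reactant at its lowest located minimum at ωB97M-V/def2-TZVP//B3LYP-D3(BJ)/def2-SVP in the gas phase.

Now swap the method and leave the structures alone. With the saddle point and the minima on both sides kept as optimised at B3LYP-D3(BJ)/def2-SVP, the barrier in electronic energy above the reactant at its lowest located minimum in the gas phase comes to 5.3 kcal/mol at B3LYP-D3(BJ)/def2-SVP, 5.5 kcal/mol at B3LYP-D3(BJ)/6-31G(d), 3.7 kcal/mol at PBE0-D3(BJ)/def2-SVP, 6.6 kcal/mol at ωB97X-D/6-311+G(d,p) and 7.5 kcal/mol at ωB97M-V/def2-TZVP. Each of these can be set against the method that produced the geometries. Taking them one at a time, going from B3LYP-D3(BJ)/def2-SVP to B3LYP-D3(BJ)/6-31G(d)//B3LYP-D3(BJ)/def2-SVP, in electronic energy in the gas phase, moves the barrier, counted from the reactant at its lowest located minimum, by 0.2 kcal/mol: the two values count as about the same. Next, going from B3LYP-D3(BJ)/def2-SVP to PBE0-D3(BJ)/def2-SVP//B3LYP-D3(BJ)/def2-SVP, in electronic energy in the gas phase, lowers the barrier, counted from the reactant at its lowest located minimum, by 1.6 kcal/mol. Then, going from B3LYP-D3(BJ)/def2-SVP to ωB97X-D/6-311+G(d,p)//B3LYP-D3(BJ)/def2-SVP, in electronic energy in the gas phase, raises the barrier, counted from the reactant at its lowest located minimum, by 1.3 kcal/mol.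

Solvent comes last. Take acetonitrile: at B3LYP-D3(BJ)/def2-SVP, in electronic energy, a conductor-like polarizable continuum model of acetonitrile in place of the gas phase moves the barrier, counted from the reactant at its lowest located minimum, by 0.3 kcal/mol: the two values count as about the same. Then, at B3LYP-D3(BJ)/def2-SVP, in electronic energy, the SMD (solvation model based on density) continuum model of acetonitrile in place of the gas phase moves the barrier, counted from the reactant at its lowest located minimum, by 0.0 kcal/mol: the two values count as about the same. For toluene, at B3LYP-D3(BJ)/def2-SVP, in electronic energy, a conductor-like polarizable continuum model of toluene in place of the gas phase moves the barrier, counted from the reactant at its lowest located minimum, by 0.2 kcal/mol: the two values count as about the same. Likewise, at B3LYP-D3(BJ)/def2-SVP, in electronic energy, the SMD (solvation model based on density) continuum model of toluene in place of the gas phase moves the barrier, counted from the reactant at its lowest located minimum, by 0.1 kcal/mol: the two values count as about the same.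

That leaves the far end of the step, the diene with its new methyl group on N10. The step has a reaction energy that comes to -28.9 kcal/mol in electronic energy between the minima at the two ends of the path at ωB97M-V/def2-TZVP//B3LYP-D3(BJ)/def2-SVP in the gas phase. The path shows a reaction energy that comes to -25.0 kcal/mol in electronic energy between the minima at the two ends of the path at B3LYP-D3(BJ)/def2-SVP in the gas phase.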